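The drawn reaction, `Fc1cccc([CH2:7][CH2:9][O:3][CH:6]=[O:4])c1>>[OH:4][CH:6]=[O:3].Fc1cccc([CH:7]=[CH2:9])c1`, places a phenyl ring on C7, with a fluorine meta to the point of attachment, and a formyl group on O3. As drawn, from left to right, this step is an ester pyrolysis (syn elimination of an acid from a carboxylic or carbonic ester). The reactant `[O:4]=[CH:6][O:3][CH2:9][CH2:7]c1cccc(F)c1` is a formate ester with a two-carbon chain: C9, a methylene carbon, carries the ester oxygen O3, and C7, the benzylic carbon, carries the ring and two hydrogens, one of them H7. Within the ester group, C6 bears one hydrogen, a single bond to O3 and a double bond to O4. The product side holds two separate molecules: formic acid `[O:3]=[CH:6][OH:4]` and the styrene `[CH2:9]=[CH:7]c1cccc(F)c1`, whose fluorine stands meta to the vinyl group. H7 passes from C7 to O4: H7-C7 breaks and H7-O4 forms. C9-O3 breaks as well, and C7-C9 rises to a double bond, the vinyl group of the styrene. O3-C6 rises to a double bond and C6-O4 drops to a single bond, which makes O4 the hydroxyl oxygen of the acid and O3 its carbonyl oxygen. At the transition state, H7, C7, C9, O3, C6 and O4 form a ring of six atoms. By reaction energy is meant the difference between the separate, relaxed molecules of the two sides; one set of geometries, optimised at B3LYP-D3(BJ)/def2-SVP, serves both levels; all energies are electronic energies in the gas phase. The reaction energy of this step is 13.2 kcal/mol at B3LYP/def2-SVP, 17.5 kcal/mol at B3LYP-D3(BJ)/def2-SVP; that is a shift of +4.3 kcal/mol. For this class (220 counted steps), the median shift is +4.8 kcal/mol, with eight of ten between +3.9 kcal/mol and +6.5 kcal/mol; this step, one of those counted, lies inside that span. As to a further step of the class, the class's rule gives that step's reaction energy at B3LYP-D3(BJ)/def2-SVP as the one at B3LYP/def2-SVP plus 4.8 kcal/mol, with a margin of 1.7 kcal/mol, that span's farthest reach from its median; the margin tells how well the one level can stand in for the other in this class, not how accurate either is. For this step the rule yields 13.2 kcal/mol plus 4.8 kcal/mol, that is 18.0 kcal/mol; at B3LYP-D3(BJ)/def2-SVP the calculation gives 17.5 kcal/mol; the two values lie 0.5 kcal/mol apart, inside the margin.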